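The bonds to be made in `O=[C:8]=[C:9](F)F.COC(=O)[C:2]#[C:6]C(C)(C)C>>COC(=O)[C:2]1=[C:6](C(C)(C)C)[C:8](=O)[C:9]1(F)F` are C9-C2 and C8-C6, while C9-C8 drops to a single bond and C6-C2 goes from a triple to a double bond. As drawn, from left to right, this step is a [2+2] cycloaddition of a ketene with an alkyne to a cyclobutenone. The ketene `O=[C:8]=[C:9](F)F` has C8 doubly bonded to oxygen and to C9, and C9 carries two fluorine atoms. The alkyne `COC(=O)[C:2]#[C:6]C(C)(C)C` has a methyl ester group on C2, attached through the ester's carbonyl carbon, and a tert-butyl group on C6. Each partner has two different ends, and two pairings of those ends can be drawn. The pairing drawn here joins C9, the carbon with the fluorine atoms, to the ester-bearing C2, and it joins C8, the carbonyl carbon, to C6, the carbon with the tert-butyl group. The product `COC(=O)[C:2]1=[C:6](C(C)(C)C)[C:8](=O)[C:9]1(F)F` contains a four-membered ring of the carbons C2, C6, C8 and C9. C8 is now a ring ketone carbon between C6 and C9. Of the four ring atoms, C9 alone has no multiple bond. The ring's carbon-carbon double bond carries the ester group at the end next to C9 and the tert-butyl group at the end next to C8. By reaction energy is meant the difference between the separate, relaxed molecules of the two sides; the two levels differ in how the energy is computed, not in the structures: the geometries are those of B3LYP-D3(BJ)/def2-SVP; electronic energies in the gas phase are used throughout. This step's reaction energy reads -75.9 kcal/mol at B3LYP-D3(BJ)/def2-SVP and -74.8 kcal/mol at ωB97M-V/def2-TZVP; that is a shift of +1.1 kcal/mol. Over 108 counted steps of this class, the median shift is +2.4 kcal/mol, with eight of ten between +0.3 kcal/mol and +3.7 kcal/mol; this step is among those counted and lies inside that span. On a further step of the class, add 2.4 kcal/mol to its reaction energy at B3LYP-D3(BJ)/def2-SVP to estimate the one at ωB97M-V/def2-TZVP, give or take 2.1 kcal/mol, that span's farthest reach from its median; the margin is on the shift between the two levels alone, not on how accurate either level is; the margin, 2.1 kcal/mol, is more than half of the median's 2.4 kcal/mol: the rule tells which way the reaction energy shifts rather than by how much. Worked on this step, -75.9 kcal/mol plus 2.4 kcal/mol makes -73.5 kcal/mol; the value computed at ωB97M-V/def2-TZVP is -74.8 kcal/mol; the two values lie 1.3 kcal/mol apart, inside the margin; taken over unchanged, the value at B3LYP-D3(BJ)/def2-SVP would lie 1.1 kcal/mol from the one at ωB97M-V/def2-TZVP: closer than the rule's estimate.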